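Today you have one drawing in front of you: `COC[C:4](COC)=[C:5]=O.C[C:9]#[CH:8]>>COC[C:4]1(COC)[C:5](=O)[CH:8]=[C:9]1C`. As drawn, from left to right, this step is a [2+2] cycloaddition of a ketene with an alkyne to a cyclobutenone. Partner A is `COC[C:4](=[C:5]=O)COC`, which bears C4 and C5, and partner B is `[CH:8]#[C:9]C`, which bears C8 and C9.

What did the forecaster think at first sight of these structures? The forecaster thought that partner A offered two sites of very different character, with C5 the electrophilic one and C4 comparatively electron rich. It reasoned that partner B would act as the nucleophile. The forecaster argued that C8 should be the nucleophilic end because the methyl group would stabilize charge pushed toward C9. From that polarization you would expect the C5-C8 bond to be far more developed than the C4-C9 bond at the transition state. The forecaster pictured C4 trailing and swinging in to close the ring only later. And the height of the climb? The forecaster reasoned that alkynes would be poorer partners for ketenes than alkenes, since their pi bonds would be held tighter. It thought that the two methoxymethyl groups on C4 would push the barrier up, but that dialkyl substitution should ease the twisting that C4 needs for its new sigma bond. The forecaster concluded that the transition state should be central overall, with one bond largely made and the other barely begun.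

Now open the calculation and take the bonds one at a time. Start with the bond at the carbonyl carbon: the optimised structure has C5-C8 at 1.60 Å at the transition state, and the forecast of 1.85 Å for C5-C8 is 0.25 Å longer than the calculated value. The path then brings C5-C8 at 1.48 Å at the product end of the path. What of the other forming bond? In the saddle point you find C4-C9 at 2.65 Å at the transition state, and the forecast of 2.45 Å for C4-C9 is 0.20 Å shorter than the calculated value. Next comes C4-C9 at 1.54 Å at the product end of the path. Is this structure a genuine saddle point? Yes: it carries a single imaginary frequency of 166i cm-1. C4-C9 makes up 82% of the stretching of the two forming bonds in the imaginary mode.

Lengths give one view, and a second comes next. By bond order is meant the Wiberg bond order in the IAO basis, by charge the IAO charge, at B3LYP-D3(BJ)/def2-SVP. With that, you can ask how far each bond has come. The transition state has a bond order of 0.75 for C5-C8 at the transition state and a bond order of 0.26 for C4-C9. The old bonds of the partners stand at a bond order of 1.33 for C4-C5 and a bond order of 2.11 for C8-C9. C5-C8 has covered 71% of the way to its product bond order, and C4-C9 has covered 27% of the way to its product bond order. On average the two forming bonds stand at 49% of their change in bond order. The blind forecast that the transition state would be central holds: this is a central transition state.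

Which way does charge move between the partners? Partner B has given up 0.29 e of charge at the transition state, and partner A has taken up 0.29 e of charge at the transition state. On the frontier orbitals, the gap from the HOMO of partner B to the LUMO of partner A at B3LYP-D3(BJ)/def2-SVP, 6.1 eV, is smaller than the gap from the HOMO of partner A to the LUMO of partner B at B3LYP-D3(BJ)/def2-SVP, 7.8 eV. How many stages does the path have? The path runs in one stage.

Now the energies. For everything that comes next, the level is ωB97M-V/def2-TZVP//B3LYP-D3(BJ)/def2-SVP in the gas phase and the energies are given in electronic energy, unless something else is named; a barrier is counted from the complex of the two partners. What does it cost to bend the partners into shape? The electronic distortion energy of partner A at B3LYP-D3(BJ)/def2-SVP in the gas phase, 39.2 kcal/mol, is larger than that of partner B, 13.1 kcal/mol. Against that bill stands an electronic interaction energy of -32.0 kcal/mol between the two distorted partners at the transition state at B3LYP-D3(BJ)/def2-SVP in the gas phase. Where does the path finish? It finishes with a -38.9 kcal/mol reaction energy in electronic energy between the minima at the two ends of the path at ωB97M-V/def2-TZVP//B3LYP-D3(BJ)/def2-SVP in the gas phase. And how high is the climb? From the separated molecules the calculation has a barrier in electronic energy above the separated molecules at B3LYP-D3(BJ)/def2-SVP in the gas phase that comes to 20.4 kcal/mol. Last comes the figure for the complex, a barrier in electronic energy above the complex of the two partners at ωB97M-V/def2-TZVP//B3LYP-D3(BJ)/def2-SVP in the gas phase that comes to 31.2 kcal/mol. The blind forecast of 29.0 kcal/mol for the barrier in electronic energy above the complex of the two partners at ωB97M-V/def2-TZVP//B3LYP-D3(BJ)/def2-SVP in the gas phase lies 2.2 kcal/mol under the calculated value.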